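The one bond to be made in `c1c[n:3][c:9]([N:8]=[N+:1]=[N-:7])cc1C1CC1>>c1c[n:3]2[n:7][n:1][n:8][c:9]2cc1C1CC1` is N3-N7, and the drawing shows no bond that breaks. As drawn, from left to right, this step is an azide-tetrazole ring closure. The reactant is a pyridine with an azide group on C9, the ring carbon next to the ring nitrogen N3. The azide chain runs from N8, bound to C9, through N1, which carries a formal positive charge, to the terminal N7, which carries a formal negative charge. A cyclopropyl group stands on the ring carbon opposite N3, with one ring atom between it and C9. The new bond joins the chain end N7 to N3, and N3, N7, N1, N8 and C9 make up a five-membered ring, fused to the six-membered ring through N3 and C9. In the product N3 is bound to three atoms: C9, N7 and a ring carbon. C9-N8, drawn single in the azide, gains double-bond character. N1-N7, drawn double in the azide, ends as a bond of the new ring. The product as drawn carries no formal charges. The level is B3LYP-D3(BJ)/def2-SVP throughout, and the kind of energy is electronic; every structure stays as optimised in the gas phase; a solvent model changes the energy alone; barriers are heights above the reactant at its lowest located minimum. For this step a barrier of 20.5 kcal/mol in the gas phase stands beside one of 19.0 kcal/mol in a conductor-like polarizable continuum model of acetonitrile: the change of medium shifts the barrier by -1.5 kcal/mol. Across the 414 steps counted in this class, the barrier shifts by a median of -1.2 kcal/mol, in eight of ten steps by -1.8 kcal/mol to -0.5 kcal/mol; this step belongs to those counted and lies within that span. Should a further step of the class come up, its barrier in the gas phase less 1.2 kcal/mol stands for the one in the conductor-like model of acetonitrile, plus or minus 0.7 kcal/mol (so far does the span reach from its median); the margin tells how well the one medium's barrier can stand in for the other's, nothing on the continuum model's accuracy; with 0.7 kcal/mol of margin on 1.2 kcal/mol, eight cases of ten share the sign of the shift, while its size runs from -1.8 kcal/mol to -0.5 kcal/mol. Worked through for this step, 20.5 kcal/mol less 1.2 kcal/mol equals 19.3 kcal/mol; in the conductor-like model of acetonitrile the calculation finds 19.0 kcal/mol; the two lie 0.3 kcal/mol apart, inside the margin; had nothing been taken off, 1.5 kcal/mol would lie between the two.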